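`C/[CH:9]=[CH:4]/[CH2:3][Si:2](F)(F)F>>C[C@H:9]([CH:4]=[CH2:3])[Si:2](F)(F)F`

`F[Si:2](F)(F)[CH2:3]/[CH:4]=[CH:9]/c1ccco1>>F[Si:2](F)(F)[C@@H:9](c1ccco1)[CH:4]=[CH2:3]`

The two reactions shown share their class: either one, taken from left to right as drawn, is a 1,3-silyl shift of an allylsilane.

The methyl member and the 2-furyl member share one frame: a trifluorosilyl group, its silicon labelled Si2, and a chain of three carbons, C3, C4 and C9. On the left-hand side of each stands an unbranched allylsilane, with Si2 bonded to the methylene carbon C3 and a double bond between C4 and C9. On the right-hand side stands its branched isomer, in which C9 is a stereocentre as drawn and C3 is a terminal methylene end. The bond Si2-C9 is new on the right-hand side, and Si2-C3 is gone; C4-C9 drops to a single bond, and C3-C4 rises to a double bond. One group is changed from one member to the other: a methyl group in the methyl member, a 2-furyl group in the 2-furyl member. The 2-furyl group is a five-membered ring of four carbons and one oxygen, attached through the ring carbon next to that oxygen. In each member the group stands directly on C9, an atom whose bonds change. On the left-hand side, C4 and C3 lie between C9 and Si2; on the right-hand side, the group and Si2 are attached to the same carbon, C9.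

Gas phase and electronic energy are common to the four reaction energies; for both members the reaction energy is taken between the reactant and the product, each at its lowest located minimum, right-hand side less left-hand side; lower means further towards the negative; at 1.0 kcal/mol or less apart, two reaction energies are too close to call; at neither level is a structure relaxed again: reactants and products stand as optimised at B3LYP-D3(BJ)/def2-SVP.

Taken at B3LYP-D3(BJ)/def2-SVP, the reaction energy is 3.6 kcal/mol in the methyl member's case and 8.6 kcal/mol in the 2-furyl member's; the methyl member's reaction energy is the lower of the two, by 5.0 kcal/mol.

The reaction energies at B3LYP-D3(BJ)/def2-TZVP are 4.1 kcal/mol (the methyl member) and 9.3 kcal/mol (the 2-furyl member); the difference comes to 5.2 kcal/mol, and the lower value belongs to the methyl member.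

The difference, the 2-furyl member's reaction energy less the methyl member's, is itself a reaction energy: that of a formal exchange, the 2-furyl member's reaction run forwards and the methyl member's run backwards.

Putting B3LYP-D3(BJ)/def2-TZVP in place of B3LYP-D3(BJ)/def2-SVP shifts the methyl member's reaction energy by +0.5 kcal/mol and the 2-furyl member's by +0.7 kcal/mol; the difference between the two changes by 0.2 kcal/mol, from +5.0 kcal/mol to +5.2 kcal/mol.

In this class, where 245 pairs of 186 reactions are counted, one reaction energy shifts by 0.5 kcal/mol and a pair's difference by 0.4 kcal/mol (median sizes); in eight pairs out of ten the difference changes by 0.8 kcal/mol at most; ranking is possible at B3LYP-D3(BJ)/def2-SVP for 137 pairs: at B3LYP-D3(BJ)/def2-TZVP the ranking comes out the same in 110, opposite in none, too close to call in 27; that count includes this pair.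

Looking ahead to the next pair of this class, take the difference as it stands at B3LYP-D3(BJ)/def2-SVP and use that value at B3LYP-D3(BJ)/def2-TZVP: eight pairs out of ten stay within 0.8 kcal/mol; the lower member stays the lower in 110 of 137 pairs that can be ranked; for a single reaction energy the median shift is 0.5 kcal/mol, above the difference's 0.4 kcal/mol yet under two times that; the 0.8 kcal/mol reflects how the differences scatter, not how accurate either level is.

Held against that rule, this pair's difference changes by 0.2 kcal/mol, within the rule's 0.8 kcal/mol; the ranking is the same both times: the methyl member lies lower at B3LYP-D3(BJ)/def2-SVP and at B3LYP-D3(BJ)/def2-TZVP.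

How often such an estimate holds was counted on some computed cases of the class; for further cases it may hold less often.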